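A: Read the reactant `C[NH:8][NH:7][NH:3]O` as drawn. Three nitrogens stand in a chain. N8 bears a methyl group and H8, N3 bears a hydroxyl group and H3, and N7 between them keeps its own hydrogen.

B: And the products?

A: `C/[N:8]=[NH+:7]/[N-:3]O` and `[H][H]`. N3-H3 breaks, N8-H8 breaks, and H8-H3 forms. In the drawn product N7-N8 rises to a double bond, N7 carries a formal positive charge and N3 a formal negative one.

B: So the two hydrogens come off the two outer nitrogens of the chain. Which atoms make up the ring at the saddle point?

A: N3, N7, N8, H8 and H3, a ring of five atoms.

B: The two outer nitrogens bear different groups, hydroxyl on one and methyl on the other. Does one of the two nitrogen-hydrogen bonds give way further than its partner? And how close do the two hydrogens stand?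

The saddle point and the energies are the RGD1 data set's: electronic energies at B3LYP-D3/TZVP in the gas phase, each side as the set optimised it, each molecule on its own. The set assigned the saddle point to this reaction with a trained classifier and reports no path followed from it at a DFT level. Bond orders (Wiberg, IAO basis) and IAO charges are ours, at B3LYP-D3(BJ)/def2-SVP on the set's geometries.

A: On the hydrogens, the optimised saddle point has an H8-H3 distance of 0.97 Å at the transition state. On the two breaking bonds, N3-H3 at the transition state, 1.53 Å, is longer than N8-H8, 1.43 Å.

B: Lengths are one measure. What do the bond orders say about the pair?

A: In the calculation, the bond order of N3-H3 at the transition state, 0.39, and that of N8-H8, 0.42, are about the same. Counted as shares of each bond's change, at the transition state, N3-H3 and N8-H8 are about equally far along.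

B: And the chain itself, N3-N7 and N7-N8?

A: The computed structure shows N3-N7 with a bond order of 1.23 at the transition state and N7-N8 with a bond order of 1.24.

B: Does the saddle point look like the reactant or like the products?

A: For the whole set of changing bonds, on average the three forming and breaking bonds stand at 53% of their change in bond order at the transition state, and this is a central transition state.

B: Then the energies. How high is the climb?

A: The calculation finds a barrier of 66.1 kcal/mol above the reactant.

B: How do the two sides compare?

A: The computed balance is a reaction energy of 35.1 kcal/mol.

B: And the way back, dihydrogen onto the charge-separated product?

A: That direction has a 31.0 kcal/mol reverse barrier above the separate products.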